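Student: What does an amino group on the carbon that receives the hydrogen do to the barrier of this shift?

Start with what the drawings tell you. The amino member is `N[c:6]1cc[o:4][cH:8]1>>N[C@@H:6]1C=C[O+:4]=[C-:8]1`, and the hydrogen member is `c1c[cH:6][cH:8][o:4]1>>C1=C[CH2:6][C-:8]=[O+:4]1`. Both begin as a five-membered ring with one oxygen, O4. C8 is bonded to O4 and carries H8, and C6 is the ring neighbour of C8. In the step C8-H8 breaks and C6-H8 forms. H8, C8 and C6 are the three atoms of the ring at the transition state. In the product C6 has four single bonds, C8 is drawn with a negative formal charge and O4 with a positive one. The one change sits directly on C6, an atom that acquires a bond: an amino group in `Nc1ccoc1`, a plain hydrogen in `c1ccoc1`.

From the structures alone, what would one expect? The forecaster reasoned that an amino group would push electron density into the ring. It thought the ring electrons would then be handed over to the incoming hydrogen more willingly. The forecaster argued that the substituted ring should have less delocalisation energy to give up. The forecaster judged that the amino group would pay a price as its conjugation with the ring is lost at a pyramidal C6. The forecaster concluded that the push should outweigh that price.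

Now an energy is needed, and a convention with it: unless something else is named, an energy here is an electronic energy at ωB97M-V/def2-TZVP on geometries from B3LYP-D3(BJ)/def2-SVP in the gas phase, and a barrier is counted from the minimum at the reactant end of the path. At this level the barrier of the amino member lies 2.5 kcal/mol below that of the hydrogen member. On the direction: the forecast that the amino member would have the lower barrier holds: the barrier for the hydrogen member, 67.2 kcal/mol, is higher than that for the amino member, 64.7 kcal/mol. On the size: the forecast of 3.0 kcal/mol for the gap by which the amino member would lie below the other came out 0.5 kcal/mol too large, which counts as a hit.

Next look at each transition state. A word on the yardstick: the bond orders are of Wiberg's kind, in the IAO basis, at B3LYP-D3(BJ)/def2-SVP. The group stands on C6. C6-H8 is the bond to ask about at the outset, and the calculation finds that the share of its change in bond order that C6-H8 has made at the transition state of the hydrogen member, 56%, is smaller than that at the transition state of the amino member, 73%. For the bond that H8 leaves, the share of its change in bond order that C8-H8 has made at the transition state of the hydrogen member, 60%, is smaller than that at the transition state of the amino member, 76%. Within the amino member, C8-H8 and C6-H8 are about equally far along at the transition state of the amino member. On how evenly the bonds change, the synchronicity at the transition state of the hydrogen member, 0.96, and that at the transition state of the amino member, 0.98, are about the same. As for the place on the path, the transition state of the amino member is late, while the transition state of the hydrogen member is central. Where each step ends is the remaining item, and at this level the reaction energy in electronic energy between the minima at the two ends of the path at ωB97M-V/def2-TZVP//B3LYP-D3(BJ)/def2-SVP in the gas phase for the hydrogen member, 56.1 kcal/mol, is lower than that for the amino member, 61.4 kcal/mol.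

What comes with the lower barrier in this pair at C6-H8?

In this pair the lower barrier at ωB97M-V/def2-TZVP goes with the larger share of its change in bond order that C6-H8 has made at the transition state.

Now the reaction energies.

In this pair the lower barrier goes with the higher reaction energy between the minima at the two ends of the path.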